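The question is how high the barrier of the step `COC[C@H:8]([F:3])[CH2:2][SiH2:6]C>>COC[CH:8]=[CH2:2].C[SiH2:6][F:3]` is, and what that figure depends on.

Si6-F3 forms, Si6-C2 breaks and C8-F3 breaks. C2-C8 rises to a double bond. In the reactant `COC[C@H:8]([F:3])[CH2:2][SiH2:6]C`, C8 bears the fluorine F3 and a methoxymethyl group, and C2 is the methylene that links C8 to Si6, a silicon carrying one methyl group and two hydrogens. The atoms C8 and C2 end up in the alkene `COC[CH:8]=[CH2:2]`, and F3 ends up on Si6 in `C[SiH2:6][F:3]`. The step drawn here, read from left to right, is a four-centre beta-elimination of a 2-substituted ethylsilane.

Three things are open. How high is the saddle point above the reactant? From which minimum is the climb counted? How does the figure respond to the level of theory on unchanged geometries, and to a continuum solvent?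

For the figures that come next, the level is ωB97M-V/def2-TZVP//B3LYP-D3(BJ)/def2-SVP in the gas phase, the energies are given in electronic energy and a barrier is counted from the reactant at its lowest located minimum, unless something else is named. The step carries a 37.5 kcal/mol barrier above the reactant at its lowest located minimum, in electronic energy at ωB97M-V/def2-TZVP//B3LYP-D3(BJ)/def2-SVP in the gas phase.

The starting point of the count comes next. The end of the path on the reactant side is a zero of its own, and from there the calculation has a 34.9 kcal/mol barrier above the minimum at the reactant end of the path, in electronic energy at ωB97M-V/def2-TZVP//B3LYP-D3(BJ)/def2-SVP in the gas phase.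

What does each level of theory give for this one saddle point? The barrier in electronic energy above the reactant at its lowest located minimum in the gas phase, always with the saddle point and the minima on both sides as optimised at B3LYP-D3(BJ)/def2-SVP, comes to 39.7 kcal/mol at B3LYP-D3(BJ)/def2-SVP, 36.2 kcal/mol at B3LYP-D3(BJ)/def2-TZVP, 41.6 kcal/mol at ωB97X-D/6-311+G(d,p), 40.1 kcal/mol at ωB97X-D/def2-TZVP and 37.5 kcal/mol at ωB97M-V/def2-TZVP. Each of these values can also be read against the level of the geometries. For the first comparison, set against B3LYP-D3(BJ)/def2-SVP, B3LYP-D3(BJ)/def2-TZVP//B3LYP-D3(BJ)/def2-SVP lowers the barrier, counted from the reactant at its lowest located minimum, by 3.5 kcal/mol; both barriers are in electronic energy in the gas phase. For the second comparison, set against B3LYP-D3(BJ)/def2-SVP, ωB97X-D/6-311+G(d,p)//B3LYP-D3(BJ)/def2-SVP raises the barrier, counted from the reactant at its lowest located minimum, by 1.9 kcal/mol; both barriers are in electronic energy in the gas phase. For the third comparison, set against B3LYP-D3(BJ)/def2-SVP, ωB97X-D/def2-TZVP//B3LYP-D3(BJ)/def2-SVP moves the barrier, counted from the reactant at its lowest located minimum, by 0.4 kcal/mol: the two values count as about the same; both barriers are in electronic energy in the gas phase.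

What remains is the medium around the reacting molecule. For one polar continuum treatment, going from the gas phase to a conductor-like polarizable continuum model of acetonitrile at B3LYP-D3(BJ)/def2-SVP, in electronic energy, lowers the barrier, counted from the reactant at its lowest located minimum, by 1.9 kcal/mol. For a second treatment of the same solvent, going from the gas phase to the SMD (solvation model based on density) continuum model of acetonitrile at B3LYP-D3(BJ)/def2-SVP, in electronic energy, lowers the barrier, counted from the reactant at its lowest located minimum, by 1.9 kcal/mol. For a different solvent, going from the gas phase to the SMD (solvation model based on density) continuum model of toluene at B3LYP-D3(BJ)/def2-SVP, in electronic energy, moves the barrier, counted from the reactant at its lowest located minimum, by 0.9 kcal/mol: the two values count as about the same.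

Where does the step lead? The step has a -19.4 kcal/mol reaction energy between the minima at the two ends of the path, in electronic energy at ωB97M-V/def2-TZVP//B3LYP-D3(BJ)/def2-SVP in the gas phase. The path shows a -16.7 kcal/mol reaction energy between the minima at the two ends of the path, in electronic energy at B3LYP-D3(BJ)/def2-SVP in the gas phase.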